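All right, let us put the drawing on the board and read it slowly: `C=C[C:7]#[N+:4][O-:9].c1coc([C:2]#[N:6])n1>>C=C[c:7]1[n:4][o:9][c:2](-c2ncco2)[n:6]1`. We start with what sits around the reacting atoms. In the left-hand molecule, C7 carries a vinyl group and is drawn triple-bonded to N4, which bears the positive charge, and N4 holds O9, which bears the negative charge. In the other molecule, C2 is drawn triple-bonded to N6, and C2 carries a five-membered ring through the ring carbon that stands between the ring oxygen and the ring nitrogen. Partner A is `C=C[C:7]#[N+:4][O-:9]`, which bears N4, C7 and O9, and partner B is `[N:6]#[C:2]c1ncco1`, which bears C2 and N6.

The step drawn here, read from left to right, is a 1,3-dipolar cycloaddition of a nitrile oxide to a nitrile.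

Two bonds form, C7-N6 and O9-C2. On the right, C7, N4, O9, C2 and N6 make up a new ring of five atoms, and C7-N4 and N6-C2, both drawn triple on the left, are now ring bonds. So the open questions pile up on the board. How long are the new contacts at the saddle point? How far has each bond come? Which partner gives electrons? What does it cost to bend each partner into shape? How high is the climb, and where does the step end?

Take the geometry. The saddle point shows C7-N6 at 2.05 Å and O9-C2 at 2.22 Å at the transition state. For comparison, the ring in the product has a C7-N6 distance of 1.38 Å at the product end of the path and an O9-C2 distance of 1.34 Å.

Now for how far the bonds have come. Bond orders are Wiberg bond orders in the IAO basis and charges are IAO charges, at B3LYP-D3(BJ)/def2-SVP. The new contacts carry a C7-N6 bond order of 0.31 at the transition state and an O9-C2 bond order of 0.22. Inside the partners we find an N4-O9 bond order of 1.37, a C7-N4 bond order of 2.06 and an N6-C2 bond order of 2.55. In terms of progress, C7-N6 has made 26% of its change in bond order, and O9-C2 has made 19% of its change in bond order. The two forming bonds have made 22% of their change in bond order on average. The transition state is early, and the path runs in one stage.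

Which way do the electrons go? Let us look at the frontier orbitals. The gap from the HOMO of partner A to the LUMO of partner B at B3LYP-D3(BJ)/def2-SVP, 4.7 eV, is smaller than the gap from the HOMO of partner B to the LUMO of partner A at B3LYP-D3(BJ)/def2-SVP, 6.1 eV. The charges at the saddle point speak to the same question: partner A has given up 0.04 e of charge at the transition state, and partner B has taken up 0.04 e of charge at the transition state.

That brings us to energies, and here the level is ωB97M-V/def2-TZVP//B3LYP-D3(BJ)/def2-SVP in the gas phase and the energies are given in free energy (low modes after Grimme, 1 atm), unless something else is named; a barrier is counted from the complex of the two partners. What does the bending cost each partner? The electronic distortion energy of partner B at B3LYP-D3(BJ)/def2-SVP in the gas phase, 4.3 kcal/mol, is smaller than that of partner A, 20.0 kcal/mol. Set against that stands the attraction between the bent partners: the 20.0 kcal/mol of electronic energy to distort partner A, the 4.3 kcal/mol of electronic energy to distort partner B and the electronic interaction energy of -15.2 kcal/mol between them add up to the barrier of 9.1 kcal/mol in electronic energy above the separated molecules at B3LYP-D3(BJ)/def2-SVP in the gas phase.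

How high is the climb in free energy? The calculation puts it at a barrier of 19.6 kcal/mol in free energy (low modes after Grimme, 1 atm) above the complex of the two partners at ωB97M-V/def2-TZVP//B3LYP-D3(BJ)/def2-SVP in the gas phase. And where does the step end? It ends with a reaction energy of -50.0 kcal/mol in free energy (low modes after Grimme, 1 atm) between the minima at the two ends of the path at ωB97M-V/def2-TZVP//B3LYP-D3(BJ)/def2-SVP in the gas phase.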